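`C[C:8](=[O:5])[CH:9]=[C:6]=[O:7].CC[C:1]#[CH:2]`

Two bonds have to be made: O5-C1 forms and C6-C2 forms. Nothing in the drawing breaks outright. I start from the two molecules. One is `C[C:8](=[O:5])[CH:9]=[C:6]=[O:7]`, a chain that runs O5, C8, C9, C6, O7. The other is `CC[C:1]#[CH:2]`, whose C1 carries the ethyl group and whose C2 carries a hydrogen. The product is `CC[c:1]1[o:5][c:8](C)[cH:9][c:6](=[O:7])[cH:2]1`.

I trace the ring in the product. O5 joins C1, C1 joins C2, C2 joins C6, C6 joins C9, C9 joins C8, and C8 goes back to O5. That is a six-membered ring as drawn. O7 stays outside it, still on C6. The methyl group stays on C8, the ethyl group on C1.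

Now the bonds inside the chain. O5-C8 drops to a single bond. C8-C9 rises to a double bond. C9-C6 drops to a single bond. The alkyne gives up its triple bond as well. I commit to that bookkeeping and move on.

What does it cost to bring the two molecules to the saddle point? And how does that number depend on the level named with it? I need a convention here: what follows is electronic energy at B3LYP-D3(BJ)/def2-SVP in the gas phase wherever nothing else is named, with each barrier counted from the separated molecules.

The geometries come from that level, so I take its answer as my reference. The calculation finds a barrier in electronic energy above the separated molecules at B3LYP-D3(BJ)/def2-SVP in the gas phase that comes to 12.2 kcal/mol. On the far side of the step stands a -64.8 kcal/mol reaction energy in electronic energy between the separate, relaxed molecules of the two sides at B3LYP-D3(BJ)/def2-SVP in the gas phase.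

Every other level is a single point on those same optimised geometries. I go by name, one family at a time.

I begin with the other small-basis hybrid that carries the same correction term. It yields a barrier in electronic energy above the separated molecules at PBE0-D3(BJ)/def2-SVP//B3LYP-D3(BJ)/def2-SVP in the gas phase that comes to 11.6 kcal/mol. As for the shift, set against B3LYP-D3(BJ)/def2-SVP, PBE0-D3(BJ)/def2-SVP//B3LYP-D3(BJ)/def2-SVP moves the barrier, counted from the separated molecules, by 0.6 kcal/mol, which counts as about the same, both in electronic energy in the gas phase. With the triple-zeta basis set, set against B3LYP-D3(BJ)/def2-SVP, PBE0-D3(BJ)/def2-TZVP//B3LYP-D3(BJ)/def2-SVP raises the barrier, counted from the separated molecules, by 2.2 kcal/mol, both in electronic energy in the gas phase.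

Next the range-separated entry. Here, set against B3LYP-D3(BJ)/def2-SVP, ωB97X-D/def2-SVP//B3LYP-D3(BJ)/def2-SVP raises the barrier, counted from the separated molecules, by 5.5 kcal/mol, both in electronic energy in the gas phase.

Now the last family, in two basis sets. What does the Pople-type basis set give for this saddle point? I get a barrier in electronic energy above the separated molecules at M06-2X/6-311+G(d,p)//B3LYP-D3(BJ)/def2-SVP in the gas phase that comes to 19.9 kcal/mol. Against my reference, set against B3LYP-D3(BJ)/def2-SVP, M06-2X/6-311+G(d,p)//B3LYP-D3(BJ)/def2-SVP raises the barrier, counted from the separated molecules, by 7.7 kcal/mol, both in electronic energy in the gas phase. The reaction energy there is a -58.4 kcal/mol reaction energy in electronic energy between the separate, relaxed molecules of the two sides at M06-2X/6-311+G(d,p)//B3LYP-D3(BJ)/def2-SVP in the gas phase.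

One entry is left, the same family with the other basis set. On the same geometries I arrive at a barrier in electronic energy above the separated molecules at M06-2X/def2-TZVP//B3LYP-D3(BJ)/def2-SVP in the gas phase that comes to 20.9 kcal/mol. For the shift, set against B3LYP-D3(BJ)/def2-SVP, M06-2X/def2-TZVP//B3LYP-D3(BJ)/def2-SVP raises the barrier, counted from the separated molecules, by 8.7 kcal/mol, both in electronic energy in the gas phase.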